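Someone forecasting this step could see the structures and the bonds that change, and could see nothing yet of energies, lengths or charges. What does the drawing itself offer? The reaction as drawn is `Fc1ccccc1[C:10]([CH:2]=[C:5]=[O:7])=[O:8].C[CH:1]=[O:4]>>C[C@H:1]1[O:8][C:10](c2ccccc2F)=[CH:2][C:5](=[O:7])[O:4]1`. As drawn, from left to right, this step is a [4+2] cycloaddition of an alpha-oxoketene with a carbonyl compound to a 1,3-dioxin-4-one. Partner A is `[O:7]=[C:5]=[CH:2][C:10](=[O:8])c1ccccc1F`, which bears C2, C5, O7, O8 and C10, and partner B is `C[CH:1]=[O:4]`, which bears C1 and O4.

The drawing settles some matters at once. Two bonds form, O8-C1 and C5-O4. The product is a six-membered ring. C10-C2 rises to a double bond, while O8-C10, C2-C5 and C1-O4 each drop to a single bond. C10 keeps the fluorophenyl group, C1 keeps the methyl group, and O7 stays on C5 as a carbonyl oxygen. The drawing leaves the rest open: how high the pass is, how far apart the atoms stand on top of it, and where along the path that top lies.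

On those open matters the forecaster had to reason from the structures. The forecaster reasoned that C5 was the most electrophilic site and that O4 was a good lone-pair donor. From that it expected C5-O4 to be fairly developed at the transition state. The forecaster judged O8 a weakly nucleophilic ketone oxygen and C1 only moderately electrophilic. It expected O8-C1 to be still long at that point. The forecaster thought that conjugation of the fluorophenyl group with the C10 carbonyl would stabilise the reactant somewhat, and it reasoned that this would keep the barrier from vanishing. The forecaster concluded that the ring would still be largely open at the transition state and that the transition state would be early. It guessed a figure for the barrier and for each of the two lengths.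

Is there a saddle point to test these ideas on? The calculation locates one with a single imaginary frequency of 140i cm-1. What moves in that mode? Of the stretching of the two forming bonds in the imaginary mode, C5-O4 makes up 70%.

How far apart are the atoms that must bond? The optimised saddle point has O8-C1 at 2.28 Å at the transition state. The forecast of 2.30 Å for O8-C1 came out 0.02 Å too long, which counts as a hit. At the other contact, the same structure has C5-O4 at 2.07 Å. The forecast of 1.75 Å for C5-O4 came out 0.32 Å too short. What do these contacts become once the ring is closed? The path ends with O8-C1 at 1.42 Å at the product end of the path and C5-O4 at 1.38 Å.

How much bonding do the stretched contacts hold? Lengths need a second measure here. Charges are IAO charges and bond orders are Wiberg bond orders in the IAO basis, at B3LYP-D3(BJ)/def2-SVP. The saddle point carries a bond order of 0.12 for O8-C1 at the transition state and a bond order of 0.22 for C5-O4. Inside partner A, the same structure carries a bond order of 1.19 for C10-C2, a bond order of 1.62 for O8-C10 and a bond order of 1.47 for C2-C5. How far has the ring closure come? The two forming bonds have made 17% of their change in bond order on average. The blind forecast that the transition state would be early holds: the saddle point is early.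

That leaves the energy, and energies need a convention. What follows is electronic energy with zero-point energy at ωB97X-D/def2-TZVP on geometries from B3LYP-D3(BJ)/def2-SVP in the gas phase wherever nothing else is named, with each barrier counted from the separated molecules. Which partner pays for the deformation? The electronic distortion energy of partner A at B3LYP-D3(BJ)/def2-SVP in the gas phase, 12.6 kcal/mol, is larger than that of partner B, 1.2 kcal/mol. What comes back from the contact between them? The two partners have an electronic interaction energy of -15.5 kcal/mol between the two distorted partners at the transition state at B3LYP-D3(BJ)/def2-SVP in the gas phase. And what of the whole step, from one side of the arrow to the other? The ring closure has a reaction energy in electronic energy with zero-point energy between the separate, relaxed molecules of the two sides at ωB97X-D/def2-TZVP//B3LYP-D3(BJ)/def2-SVP in the gas phase that comes to -24.2 kcal/mol.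

One question remains: the height of the pass, and how much it depends on the functional. With the saddle point and the minima on both sides kept as optimised at B3LYP-D3(BJ)/def2-SVP, the barrier in electronic energy with zero-point energy above the separated molecules in the gas phase comes to 3.9 kcal/mol at B3LYP-D3(BJ)/def2-TZVP, 4.0 kcal/mol at M06-2X/6-31G(d), 5.3 kcal/mol at ωB97M-V/def2-TZVP and 7.1 kcal/mol at ωB97X-D/def2-TZVP. The blind forecast of 11.0 kcal/mol for the barrier in electronic energy with zero-point energy above the separated molecules at ωB97X-D/def2-TZVP//B3LYP-D3(BJ)/def2-SVP in the gas phase came out 3.9 kcal/mol too high.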